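Start with what you can read off the page. Take `C[C:4]#[N+:8][CH2-:9]`, a chain of three atoms. C4 at one end carries a methyl group, N8 stands in the middle, and C9 at the other end is a bare methylene. Now take `C[C:7](C(F)(F)F)=[CH2:5]`, with its double bond between C7 and C5. C7 carries a methyl group and a trifluoromethyl group, and C5 is a bare methylene end.

What can these two partners do? Each end of the chain can bond to one end of the double bond. Either way, the product is a five-membered ring. How many ways are there to pair the ends? There are two, and you should keep them apart by name. On the substituted carbon at substituted carbon path, C4-C7 forms and C9-C5 forms: `C[C:4]#[N+:8][CH2-:9].C[C:7](C(F)(F)F)=[CH2:5]>>C[C:4]1=[N:8][CH2:9][CH2:5][C@:7]1(C)C(F)(F)F`. On the substituted carbon at unsubstituted carbon path, C4-C5 forms and C9-C7 forms: `C[C:4]#[N+:8][CH2-:9].C[C:7](C(F)(F)F)=[CH2:5]>>C[C:4]1=[N:8][CH2:9][C@@:7](C)(C(F)(F)F)[CH2:5]1`. In both, the double bond between C5 and C7 drops to a single bond, and the triple bond between C4 and N8 drops to a double bond. The two products differ in where the carbon bearing the methyl and trifluoromethyl groups ends up: next to C4 in the first ring, next to C9 in the second.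

Which pairing would you pick from the structures alone? The forecaster reasoned that the trifluoromethyl group would lower the empty orbital of the alkene. It reasoned that the larger lobe of that orbital would sit on C5. The forecaster took C9 for the nucleophilic end, probably wrongly (in a simple nitrile ylide that end is usually the nitrile carbon, here C4), and thought that C9 should seek C5 and that C4 should close onto C7. On that premise, the forecaster argued that the other pairing would mismatch the orbital coefficients at both ends. The forecaster expected that the substituted carbon at substituted carbon path would have the lower barrier.

Unless something else is named, an energy here is an electronic energy at ωB97M-V/def2-TZVP on geometries from B3LYP-D3(BJ)/def2-SVP in the gas phase, and a barrier is counted from the separated molecules. Turning to the two barriers, the blind forecast that the substituted carbon at substituted carbon path would have the lower barrier does not hold: the barrier in electronic energy above the separated molecules at ωB97M-V/def2-TZVP//B3LYP-D3(BJ)/def2-SVP in the gas phase on the substituted carbon at unsubstituted carbon path, 3.4 kcal/mol, and that on the substituted carbon at substituted carbon path, 2.6 kcal/mol, are about the same. How wide is the gap between them? The barrier in electronic energy above the separated molecules at ωB97M-V/def2-TZVP//B3LYP-D3(BJ)/def2-SVP in the gas phase of the substituted carbon at substituted carbon path and that of the substituted carbon at unsubstituted carbon path lie 0.8 kcal/mol apart, which counts as about the same. The substituted carbon at substituted carbon path and the substituted carbon at unsubstituted carbon path lie too close to name a winner.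

So what do the two transition states look like? You need one convention for what comes next: by bond order is meant the Wiberg bond order in the IAO basis, by charge the IAO charge, at B3LYP-D3(BJ)/def2-SVP. Begin with the two forming bonds on each path, and measure them. In the calculation, C9-C5 at the transition state of the substituted carbon at substituted carbon path, 2.51 Å, is longer than C4-C7, 2.47 Å. How far has each bond come? Here, at the transition state of the substituted carbon at substituted carbon path, C9-C5 and C4-C7 are about equally far along.

Now move across to the other pairing and ask the same two questions. The optimised structure has this: C9-C7 at the transition state of the substituted carbon at unsubstituted carbon path, 2.62 Å, is longer than C4-C5, 2.40 Å. As for progress, at the transition state of the substituted carbon at unsubstituted carbon path, C4-C5 and C9-C7 are about equally far along.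

Where on the way to the ring do these saddle points stand? The transition state is early in both paths.

What about the chain atoms at the two ends? The two paths are about the same in the charge on C4 and the charge on C9, all at the transition state. Turn then to the two carbons of the double bond, where you can set the paths side by side. The substituted carbon at substituted carbon path shows a charge of -0.31 e on C5 at the transition state of the substituted carbon at substituted carbon path and a charge of -0.06 e on C7. The substituted carbon at unsubstituted carbon path shows a charge of -0.28 e on C5 at the transition state of the substituted carbon at unsubstituted carbon path and a charge of -0.09 e on C7.

Now look at the two rings themselves. The reaction energy in electronic energy between the separate, relaxed molecules of the two sides at ωB97M-V/def2-TZVP//B3LYP-D3(BJ)/def2-SVP in the gas phase on the substituted carbon at unsubstituted carbon path, -80.8 kcal/mol, is lower than that on the substituted carbon at substituted carbon path, -79.1 kcal/mol.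

And what do the barriers look like on the energies of the geometry level? The barrier in electronic energy above the separated molecules at B3LYP-D3(BJ)/def2-SVP in the gas phase on the substituted carbon at unsubstituted carbon path, 0.2 kcal/mol, and that on the substituted carbon at substituted carbon path, -0.6 kcal/mol, are about the same.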